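Could you walk me through this step, `COc1ccc(-c2ccc[n:1]c2)cc1.[CH2:8]1[O:3][O:4]1>>COc1ccc(-c2ccc[n+:1]([O-:3])c2)cc1.[CH2:8]=[O:4]`, from its structures to its numbers?

Gladly, and we start with the bonds: N1-O3 has to form, while O3-O4 and O3-C8 have to break. As drawn, from left to right, this step is an oxidation of a pyridine at nitrogen to its N-oxide by a dioxirane.

Take the left side one molecule at a time. The first molecule holds two six-membered rings joined by a single bond between two carbons. One ring is a pyridine, with five carbons and one nitrogen; the other is a benzene ring. On the benzene ring, a methoxy group stands opposite the carbon of the link. On the pyridine ring, the nitrogen is N1, and one ring carbon stands between it and the carbon of the link. N1 has two ring carbons as its neighbours and carries a formal charge of zero.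

The second molecule is a three-membered ring made of one carbon and two oxygens. Its carbon, C8, is a methylene carbon bearing two hydrogens. Its oxygens are O3 and O4, each bonded to C8 and to each other.

The right side also holds two molecules. O3 passes from the three-membered ring to N1, which gives the first product: the pair of rings with O3 as the third neighbour of N1. The drawing puts a formal positive charge on N1 and a formal negative charge on O3. The second product is formaldehyde, made of C8 with its two hydrogens and O4. O4-C8 rises to a double bond, and O4 has C8 as its one neighbour.

Each reaction energy is taken between the separate, relaxed molecules of the two sides; the comparison is of electronic energies in the gas phase; the two levels differ in how the energy is computed, not in the structures: the geometries are those of B3LYP-D3(BJ)/def2-SVP. This step's reaction energy is -34.6 kcal/mol at B3LYP-D3(BJ)/def2-SVP and -27.8 kcal/mol at ωB97M-V/def2-TZVP, a shift of +6.8 kcal/mol. For this class (36 counted steps), the median shift is +6.8 kcal/mol, with eight of ten between +6.2 kcal/mol and +7.7 kcal/mol; this step is among those counted and lies inside that span. As to a further step of the class, its reaction energy at B3LYP-D3(BJ)/def2-SVP plus 6.8 kcal/mol stands for the one at ωB97M-V/def2-TZVP, usually to within 0.9 kcal/mol, as far as that span reaches from the median; it is the shift's spread that the margin measures: how near either level comes to the true value is another matter. On this step -34.6 kcal/mol plus 6.8 kcal/mol gives -27.8 kcal/mol, which is the value computed at ωB97M-V/def2-TZVP to the tenth; the rule aside, 6.8 kcal/mol separates the value at B3LYP-D3(BJ)/def2-SVP from the value at ωB97M-V/def2-TZVP.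

How often such an estimate holds was counted on some computed cases of the class; for further cases it may hold less often.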